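Look at the groups on the reacting atoms in this reaction: `c1coc([C:5]#[C:6][CH2:2][B:3]2OCCO2)c1.C[CH:1]=[O:8]>>C[C@@H:1]([C:5](c1ccco1)=[C:6]=[CH2:2])[O:8][B:3]1OCCO1`. What sits on the triple bond? A furan ring stands on C5, and C6 carries the methylene carbon C2, which holds the boron B3. That boron belongs to a five-membered ring, a cyclic ester of ethylene glycol, with two oxygens bound to it. And the second molecule? It is acetaldehyde: a methyl group and a hydrogen sit on the carbonyl carbon C1, and O8 is its oxygen.

As drawn, from left to right, this step is a propargylboration of an aldehyde, in which the far end of the triple bond takes the carbonyl carbon over a ring of six.

What do you find on the right? One molecule, an allene with the furan ring on C5, C6 as its middle carbon and C2 as its methylene end. The old aldehyde carbon now stands as a stereocentre, C1, drawn as a single configuration, and its oxygen O8 carries the boron ester. Which bonds are new? C5-C1 forms between the alkyne carbon and the carbonyl carbon, and B3-O8 forms between boron and the carbonyl oxygen. Which bond is gone? C2-B3 breaks, and B3 holds only oxygens on the right, three of them. What of the bonds that stay? C5-C6, a triple bond on the left, is a double bond on the right. C6-C2 rises to a double bond, and O8-C1 drops to a single bond.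

A reaction energy here is the product side's energy less the reactant side's, taken between the separate, relaxed molecules of the two sides; in this class two molecules become one; the geometries, the harmonic frequencies and the energies all come from one level, B3LYP-D3(BJ)/def2-SVP in the gas phase; 298.15 K, every species an ideal gas at 1 atm; the entropy term means minus the temperature times the entropy of the product side less that of the reactant side, so lost entropy shows as a plus. The electronic reaction energy of this step, -44.0 kcal/mol, becomes -25.8 kcal/mol in free energy: the correction amounts to +18.2 kcal/mol. +15.5 kcal/mol is the entropy term by itself: two freely moving molecules have become one, which trades translation and rotation for vibration; beside the entropy term stands +2.7 kcal/mol of zero-point energy and thermal enthalpy. Leaving the class aside and counting all 30,148 computed steps in which two molecules become one, none larger than 28 non-hydrogen atoms, the correction has a median of +18.1 kcal/mol, and four in five lie between +16.0 kcal/mol and +19.8 kcal/mol; so the rule by the count of molecules reads, for a step of no known class: its electronic reaction energy plus 18.1 kcal/mol, with 2.1 kcal/mol as the margin. That margin comes from the classes counted, most of them cycloadditions, and does not hold for every class: many steps that join two molecules add only about 15 kcal/mol. For the 48 steps counted in this class alone the correction has a median of +16.4 kcal/mol and spans +14.9 kcal/mol to +17.6 kcal/mol in four cases of five; this step's own correction lies over that range. The reaction energy in free energy of a further step of this class is estimated as its electronic reaction energy plus 16.4 kcal/mol, the margin being 1.5 kcal/mol, and at least four in five of the counted corrections lie that near the median; such a margin covers the correction alone and says nothing of how accurate either reaction energy is. For this step the count of molecules alone leads to -25.9 kcal/mol, the calculation to -25.8 kcal/mol: a gap of 0.1 kcal/mol, inside the count's margin of 2.1 kcal/mol. With the class's median instead, -44.0 kcal/mol plus 16.4 kcal/mol makes -27.6 kcal/mol, 1.8 kcal/mol away from the computed -25.8 kcal/mol, outside the class's margin of 1.5 kcal/mol; the nearer estimate is the one by the count of molecules.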